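`C1CCC([S@:9]([S:7][CH3:4])=[O:8])C1`

Which groups sit on the reacting atoms? S9 bears a cyclopentyl ring and a doubly bonded oxygen, O8, and the drawing fixes its configuration. S7 joins S9 to a methyl group, whose carbon C4 carries three hydrogens, H4 among them. The step as drawn is `C1CCC([S@:9]([S:7][CH3:4])=[O:8])C1>>[CH2:4]=[S:7].C1CCC([S:9][OH:8])C1`. As drawn, from left to right, this step is a syn elimination of a thiosulfinate over five centres, giving a thiocarbonyl compound and a sulfenic acid.

Which molecules stand on each side? The left side holds the single molecule `[CH3:4][S:7][S@:9](=[O:8])C1CCCC1`, the thiosulfinate. The right side holds two: `[CH2:4]=[S:7]`, the thiocarbonyl compound, in which C4 bears two hydrogens and is doubly bonded to S7; and `[OH:8][S:9]C1CCCC1`, the sulfenic acid, in which the cyclopentyl ring sits on S9, S9 is singly bonded to O8, and O8 bears the former H4.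

Which bonds differ between the two sides? H4-O8 is the new bond on the product side. H4-C4 breaks, and H4 passes from C4 to O8. S7-S9 breaks, which places the two sulfur atoms in different molecules. C4-S7 rises to a double bond. S9-O8 drops to a single bond.

Electronic energies in the gas phase are used throughout; reaction energies are differences between the separate, relaxed molecules of the two sides; the geometries come from B3LYP-D3(BJ)/def2-SVP and stay the same at both levels. This step's reaction energy reads 22.8 kcal/mol at B3LYP-D3(BJ)/def2-SVP and 30.0 kcal/mol at B3LYP-D3(BJ)/def2-TZVP, a shift of +7.2 kcal/mol. Within the class, over 96 counted steps, the median shift is +7.0 kcal/mol, with eight of ten between +5.5 kcal/mol and +8.2 kcal/mol; among those counted, this step lies inside that span. On a further step of the class, add 7.0 kcal/mol to its reaction energy at B3LYP-D3(BJ)/def2-SVP to estimate the one at B3LYP-D3(BJ)/def2-TZVP, allowing 1.5 kcal/mol, as far as that span reaches from the median; the margin is on the shift between the two levels alone, not on how accurate either level is. On this step: 22.8 kcal/mol plus 7.0 kcal/mol gives 29.8 kcal/mol; the calculation at B3LYP-D3(BJ)/def2-TZVP has 30.0 kcal/mol; the two values lie 0.2 kcal/mol apart, inside the margin; without the median shift the two values lie 7.2 kcal/mol apart.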